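Which bonds have to be made here, and which have to give way? Read them off the step as drawn: `C/[N+:8]([O-:2])=[CH:9]/c1ccccc1Cl.[CH:4]#[CH:1]>>C[N:8]1[O:2][CH:1]=[CH:4][C@H:9]1c1ccccc1Cl`. C9-C4 forms and O2-C1 forms. C9-N8 is drawn double on the left and single on the right, and C4-C1 is drawn triple on the left and double on the right. Walk round the atoms and you see what the new bonds close: N8, O2, C1, C4 and C9 make a five-membered ring in the product, with the methyl group on N8 and the chlorophenyl group on C9. As drawn, from left to right, this step is a 1,3-dipolar cycloaddition of a nitrone to an alkyne.

Where do the geometries come from? The calculation works with these structures: the saddle point, at which the reacting atoms form a ring of five atoms, and the minima on both sides, all optimised at B3LYP-D3(BJ)/def2-SVP in gas phase. Every other level you meet today is a single point on those same structures. So what is open? How high is the barrier at each level? What is the reaction energy at each? And how far does each barrier lie from the barrier at the geometry's own level? Let us fix the convention: what follows is electronic energy at B3LYP-D3(BJ)/def2-SVP in the gas phase, with each barrier counted from the separated molecules, wherever nothing else is named.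

Start at the geometry's own level, which gives you a barrier that comes to 10.6 kcal/mol above the separated molecules, in electronic energy at B3LYP-D3(BJ)/def2-SVP in the gas phase. Keep the structures, swap the level, and you have a barrier that comes to 16.8 kcal/mol above the separated molecules, in electronic energy at B3LYP/6-31G(d)//B3LYP-D3(BJ)/def2-SVP in the gas phase. The next single point brings a barrier that comes to 9.0 kcal/mol above the separated molecules, in electronic energy at PBE0-D3(BJ)/def2-SVP//B3LYP-D3(BJ)/def2-SVP in the gas phase. Another supplies a barrier that comes to 12.8 kcal/mol above the separated molecules, in electronic energy at ωB97X-D/def2-SVP//B3LYP-D3(BJ)/def2-SVP in the gas phase. Then comes a barrier that comes to 15.8 kcal/mol above the separated molecules, in electronic energy at M06-2X/def2-TZVP//B3LYP-D3(BJ)/def2-SVP in the gas phase. The last single point returns a barrier that comes to 14.4 kcal/mol above the separated molecules, in electronic energy at ωB97M-V/def2-TZVP//B3LYP-D3(BJ)/def2-SVP in the gas phase.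

Now the reaction energies, level by level in the same order. The geometry's own level gives a -46.0 kcal/mol reaction energy between the separate, relaxed molecules of the two sides, in electronic energy at B3LYP-D3(BJ)/def2-SVP in the gas phase. Swap the level and you have a -42.5 kcal/mol reaction energy between the separate, relaxed molecules of the two sides, in electronic energy at B3LYP/6-31G(d)//B3LYP-D3(BJ)/def2-SVP in the gas phase. The next single point brings a -53.8 kcal/mol reaction energy between the separate, relaxed molecules of the two sides, in electronic energy at PBE0-D3(BJ)/def2-SVP//B3LYP-D3(BJ)/def2-SVP in the gas phase. Another supplies a -52.4 kcal/mol reaction energy between the separate, relaxed molecules of the two sides, in electronic energy at ωB97X-D/def2-SVP//B3LYP-D3(BJ)/def2-SVP in the gas phase. Then comes a -46.0 kcal/mol reaction energy between the separate, relaxed molecules of the two sides, in electronic energy at M06-2X/def2-TZVP//B3LYP-D3(BJ)/def2-SVP in the gas phase. The last single point returns a -48.7 kcal/mol reaction energy between the separate, relaxed molecules of the two sides, in electronic energy at ωB97M-V/def2-TZVP//B3LYP-D3(BJ)/def2-SVP in the gas phase.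

How far, then, does each barrier lie from the geometry's own level? Take the shifts in the same order as before. To begin with, going from B3LYP-D3(BJ)/def2-SVP to B3LYP/6-31G(d)//B3LYP-D3(BJ)/def2-SVP, in electronic energy in the gas phase, raises the barrier, counted from the separated molecules, by 6.2 kcal/mol. Next, going from B3LYP-D3(BJ)/def2-SVP to PBE0-D3(BJ)/def2-SVP//B3LYP-D3(BJ)/def2-SVP, in electronic energy in the gas phase, lowers the barrier, counted from the separated molecules, by 1.6 kcal/mol. Then, going from B3LYP-D3(BJ)/def2-SVP to ωB97X-D/def2-SVP//B3LYP-D3(BJ)/def2-SVP, in electronic energy in the gas phase, raises the barrier, counted from the separated molecules, by 2.2 kcal/mol. After that, going from B3LYP-D3(BJ)/def2-SVP to M06-2X/def2-TZVP//B3LYP-D3(BJ)/def2-SVP, in electronic energy in the gas phase, raises the barrier, counted from the separated molecules, by 5.2 kcal/mol. Finally, going from B3LYP-D3(BJ)/def2-SVP to ωB97M-V/def2-TZVP//B3LYP-D3(BJ)/def2-SVP, in electronic energy in the gas phase, raises the barrier, counted from the separated molecules, by 3.8 kcal/mol.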